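The groups on and next to the reacting atoms can be read off the reaction as drawn, `CCO[C:6]1=[CH:4][CH:3]=[CH:5][C@@:1]1(C)[C:8](=O)OC>>CCO[C@:6]1([C:8](=O)OC)[CH:4]=[CH:3][CH:5]=[C:1]1C`. As drawn, from left to right, this step is a [1,5]-sigmatropic shift of an acyl group around a cyclopentadiene ring. The reactant `CCO[C:6]1=[CH:4][CH:3]=[CH:5][C@@:1]1(C)[C:8](=O)OC` has a ring of five carbon atoms, in the sequence C1, C5, C3, C4, C6, and the ring closes with C6 bonded to C1. Two ring bonds are drawn double, C6-C4 and C3-C5, and they are joined through the single bond between C4 and C3. C1 is the one saturated ring atom. It has four carbon neighbours: the ring atoms C5 and C6, the carbon of a methyl group, and C8, the carbonyl carbon of a methyl ester group. The ester group is attached to the ring through C8-C1 alone. C6, the ring neighbour of C1, carries an ethoxy group through its oxygen and has no hydrogen. C4, C3 and C5 each carry one hydrogen, and each keeps it in the product. One bond forms and one breaks at C8: C8-C6 forms and C8-C1 breaks. In the ring, C1-C5 rises to a double bond and C4-C3 rises to a double bond, while C6-C4 drops to a single bond and C3-C5 drops to a single bond. In the product `CCO[C@:6]1([C:8](=O)OC)[CH:4]=[CH:3][CH:5]=[C:1]1C`, C6 is the saturated ring atom and carries both the ethoxy group and the ester group, and C1 is a doubly bonded ring carbon that carries the methyl group. Counted from the reactant at its lowest located minimum; in this class one molecule passes through the saddle point; all at B3LYP-D3(BJ)/def2-SVP in the gas phase, the geometries and harmonic frequencies too. Added here is the change in zero-point energy, the energy that a molecule's vibrations keep even at absolute zero. 33.7 kcal/mol in electronic energy, 32.2 kcal/mol with zero-point energy: a correction of -1.5 kcal/mol. Four in five of 145 counted reactions of the class show a correction from -1.5 kcal/mol to -0.8 kcal/mol, median -1.0 kcal/mol. Taking 1.0 kcal/mol off the electronic barrier of each of these reactions gave the one with zero-point energy to within 0.5 kcal/mol in at least four cases in five: the margin to keep. What the median correction gives here, 32.7 kcal/mol, misses the computed 32.2 kcal/mol by 0.5 kcal/mol: inside the margin.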